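Let us start with what stands on the board. In `C[N:1](C)O` the nitrogen N1 carries two methyl groups and a hydroxyl group, and its three single bonds leave it a lone pair. In `C[CH:3]1[O:5][CH2:7]1` the oxygen O5 bridges C3 and C7 in a three-membered ring; C3 bears a methyl group and a hydrogen, C7 is a methylene end.

On the product side we draw `C[CH:3]=[CH2:7]` and `C[N+:1](C)(O)[O-:5]`. The oxygen has left both carbons and now stands on nitrogen, with a formal negative charge on O5 and a formal positive charge on N1. Reading the bonds off the two drawings: O5-N1 forms, C3-O5 breaks, C7-O5 breaks, and C3-C7 rises to a double bond. We write all of this as one step, an oxygen atom handed from carbon to nitrogen.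

How high is the saddle point of such a transfer, and where do the products lie against the starting pair? For the energies we fix a convention: the level is B3LYP-D3(BJ)/def2-SVP in the gas phase and the energies are given in electronic energy, unless something else is named; a barrier is counted from the separated molecules.

For the climb, the optimised structures yield a barrier in electronic energy above the separated molecules at B3LYP-D3(BJ)/def2-SVP in the gas phase that comes to 56.3 kcal/mol. For the two sides of the step we get a reaction energy of 21.5 kcal/mol in electronic energy between the separate, relaxed molecules of the two sides at B3LYP-D3(BJ)/def2-SVP in the gas phase.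

What do the other levels say, as single points on these same optimised structures? We take them one by one, in the order of their names. There we find a barrier in electronic energy above the separated molecules at B3LYP/def2-SVP//B3LYP-D3(BJ)/def2-SVP in the gas phase that comes to 60.8 kcal/mol, beside a reaction energy of 22.6 kcal/mol in electronic energy between the separate, relaxed molecules of the two sides at B3LYP/def2-SVP//B3LYP-D3(BJ)/def2-SVP in the gas phase. As for the shift, going from B3LYP-D3(BJ)/def2-SVP to B3LYP/def2-SVP//B3LYP-D3(BJ)/def2-SVP, in electronic energy in the gas phase, raises the barrier, counted from the separated molecules, by 4.5 kcal/mol.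

Next on the board we write a barrier in electronic energy above the separated molecules at M06-2X/def2-TZVP//B3LYP-D3(BJ)/def2-SVP in the gas phase that comes to 69.7 kcal/mol, with a reaction energy of 26.4 kcal/mol in electronic energy between the separate, relaxed molecules of the two sides at M06-2X/def2-TZVP//B3LYP-D3(BJ)/def2-SVP in the gas phase. Against the geometry's own level, going from B3LYP-D3(BJ)/def2-SVP to M06-2X/def2-TZVP//B3LYP-D3(BJ)/def2-SVP, in electronic energy in the gas phase, raises the barrier, counted from the separated molecules, by 13.3 kcal/mol.

One level remains, and the calculation gives a barrier in electronic energy above the separated molecules at ωB97M-V/def2-TZVP//B3LYP-D3(BJ)/def2-SVP in the gas phase that comes to 64.3 kcal/mol, along with a reaction energy of 23.6 kcal/mol in electronic energy between the separate, relaxed molecules of the two sides at ωB97M-V/def2-TZVP//B3LYP-D3(BJ)/def2-SVP in the gas phase. For this one, going from B3LYP-D3(BJ)/def2-SVP to ωB97M-V/def2-TZVP//B3LYP-D3(BJ)/def2-SVP, in electronic energy in the gas phase, raises the barrier, counted from the separated molecules, by 8.0 kcal/mol.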